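Start with the frontier orbitals of the two partners in this step: `C/[N+:9]([CH2-:4])=[CH:3]/C#N.COC[N:2]=[CH2:8]>>COC[N:2]1[CH2:4][N:9](C)[C@H:3](C#N)[CH2:8]1`. Partner A is `[CH2-:4]/[N+:9](C)=[CH:3]\C#N`, which bears C3, C4 and N9, and partner B is `[CH2:8]=[N:2]COC`, which bears N2 and C8. Partner A brings the HOMO of partner A at -5.3 eV at B3LYP-D3(BJ)/def2-SVP and the LUMO of partner A at -1.4 eV at B3LYP-D3(BJ)/def2-SVP. Partner B brings the HOMO of partner B at -6.9 eV at B3LYP-D3(BJ)/def2-SVP and the LUMO of partner B at -0.6 eV at B3LYP-D3(BJ)/def2-SVP. Which pairing of filled and empty orbital lies closer? The gap from the HOMO of partner A to the LUMO of partner B at B3LYP-D3(BJ)/def2-SVP, 4.6 eV, is smaller than the gap from the HOMO of partner B to the LUMO of partner A at B3LYP-D3(BJ)/def2-SVP, 5.5 eV.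

As drawn, from left to right, this step is a 1,3-dipolar cycloaddition of an azomethine ylide to an imine.

Now the drawing. Two bonds form, C3-C8 and C4-N2. C8-N2 and C3-N9 each drop to a single bond. In partner A, N9 carries the formal plus charge and the methyl group, C4 carries the formal minus charge, and C3 carries the cyano group. In partner B, N2 carries the methoxymethyl group and C8 is the methylene end. The product `COCN1C[C@@H](C#N)N(C)C1` holds a five-membered ring. Open questions for me: how far has each new bond come at the transition state, which partner gives electrons, and what does each partner pay to get into shape?

This is the endo transition state. The charges are IAO charges and the bond orders are of Wiberg's kind, in the IAO basis, at B3LYP-D3(BJ)/def2-SVP. The optimised structure has C3-C8 at 2.40 Å and C4-N2 at 2.12 Å at the transition state. In bond order the new links stand as C3-C8 with a bond order of 0.30 and C4-N2 with a bond order of 0.34. Next to them stand C8-N2 with a bond order of 1.61 and C4-N9 with a bond order of 1.41. The path ends with C3-C8 measuring 1.56 Å at the product end of the path and C4-N2 measuring 1.46 Å.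

How far has each new bond travelled? C3-C8 has covered 29% of the way to its product bond order at the transition state, and C4-N2 has covered 32% of the way to its product bond order. How do the two compare? C4-N2 and C3-C8 are about equally far along at the transition state. The calculation gives a synchronicity of 0.95 at the transition state. Where between reactants and product does this point lie? This is an early transition state, and the path has a single stage.

Which partner gives electrons? Partner A has given up 0.09 e of charge at the transition state, and partner B has taken up 0.09 e of charge at the transition state.

Now the energies. Unless something else is named, an energy here is an electronic energy at ωB97X-D/def2-TZVP on geometries from B3LYP-D3(BJ)/def2-SVP in the gas phase and a barrier is counted from the separated molecules. What does the bending cost each partner? The electronic distortion energy of partner A at B3LYP-D3(BJ)/def2-SVP in the gas phase, 11.6 kcal/mol, is larger than that of partner B, 5.0 kcal/mol. Against that cost the calculation sets an electronic interaction energy of -20.6 kcal/mol between the two distorted partners at the transition state at B3LYP-D3(BJ)/def2-SVP in the gas phase.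

How high is the barrier? The computed climb comes out as a barrier that comes to 1.1 kcal/mol in electronic energy above the separated molecules at ωB97X-D/def2-TZVP//B3LYP-D3(BJ)/def2-SVP in the gas phase. The second reference point gives a barrier that comes to 8.0 kcal/mol in electronic energy above the complex of the two partners at ωB97X-D/def2-TZVP//B3LYP-D3(BJ)/def2-SVP in the gas phase. Where does the step end? The calculation closes the step with a -53.2 kcal/mol reaction energy in electronic energy between the separate, relaxed molecules of the two sides at ωB97X-D/def2-TZVP//B3LYP-D3(BJ)/def2-SVP in the gas phase.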